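The forecaster saw only the drawn structures, the list of bonds that change, the level and the medium; no energy, no distance and no bond order of the calculation was at hand. The reactant `N/[CH:6]=[C:4](/N)C[C:5](=O)[OH:8]` carries an amino group on each carbon of its double bond, and a methylene group links C4 to the carboxyl carbon C5, which bears the hydroxyl oxygen O8. In the product `N[CH:6]([OH:8])[C:4]1(N)C[C:5]1=O` C5 is joined to C4, so a ring of three carbons has closed, and O8 stands on C6. Three bonds are therefore at stake. C5-C4 forms, C6-O8 forms, and C5-O8 breaks. The double bond C4-C6 drops to a single bond. The reacting atoms C4, C5, O8 and C6 make up a ring of four atoms at the saddle point.

The forecaster reasoned that the two amino groups should feed electron density into the double bond. It reasoned that C4 could then attack the carboxyl carbon and that C6 could take up the oxygen. This help was expected to cut the cost compared with a bare alkene. Against it, the forecaster argued that three bond changes would have to happen at once in a cramped ring of four centres. The forecaster held that the small-ring ketone should lie well above the open reactant in energy. A barrier on the large side was therefore expected. The forecaster inferred that a climb of this kind should bring a late transition state, with the ring close to shut and the oxygen already moving over to C6. Both forming bonds were accordingly guessed to be short for forming bonds.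

The geometry comes first. The calculation gives lengths of 1.55 Å for C5-C4 and 1.93 Å for C6-O8 and 1.68 Å for C5-O8 at the transition state. For reference, the carbon-carbon bond of the finished ring shows a C5-C4 distance of 1.48 Å at the product end of the path, and the new carbon-oxygen bond shows a C6-O8 distance of 1.42 Å. How far each bond has changed needs a convention: by bond order is meant the Wiberg bond order in the IAO basis, by charge the IAO charge, at B3LYP-D3(BJ)/def2-SVP. By this measure C5-C4 has covered 81% of the way to its product bond order at the transition state, whereas C6-O8 has covered 43% of the way to its product bond order. For the departing hydroxyl group, C5-O8 has covered 49% of the way to its product bond order. Over all of them, the three forming and breaking bonds have made 57% of their change in bond order on average. As for the course of events, the path runs in one stage, and along the path C5-C4 changes before C5-O8. The saddle point has a single imaginary frequency of 465i cm-1, and in this motion C6-O8 makes up 58% of the stretching of the three forming and breaking bonds in the imaginary mode.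

The energies need their convention as well: the level is ωB97M-V/def2-TZVP//B3LYP-D3(BJ)/def2-SVP in the gas phase and the energies are given in electronic energy, unless something else is named; a barrier is counted from the minimum at the reactant end of the path. The calculation gives a barrier of 78.7 kcal/mol in electronic energy above the minimum at the reactant end of the path at ωB97M-V/def2-TZVP//B3LYP-D3(BJ)/def2-SVP in the gas phase. The product side is reached with a reaction energy of 42.5 kcal/mol in electronic energy between the minima at the two ends of the path at ωB97M-V/def2-TZVP//B3LYP-D3(BJ)/def2-SVP in the gas phase.

The guesses can now be taken one by one. On the height of the climb, the blind forecast of 57.0 kcal/mol for the barrier in electronic energy above the minimum at the reactant end of the path at ωB97M-V/def2-TZVP//B3LYP-D3(BJ)/def2-SVP in the gas phase came out 21.7 kcal/mol too low. On the place of the saddle point along the path, the blind forecast that the transition state would be late does not hold: the transition state is central. On the ring-closing bond, the blind forecast of 1.95 Å for C5-C4 at the transition state came out 0.40 Å too long. On the bond from oxygen to C6, the forecast of 1.90 Å for C6-O8 came out 0.03 Å too short, which counts as a hit.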